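What exactly is "the barrier" of this step, and how high is it?

Good question, and we can start from the drawing: `C[C:5](Cc1ccco1)=[O+:3][BH3-:4]>>C[C@H:5](Cc1ccco1)[O:3][BH2:4]`. C5 carries a methyl group and a methylene group that leads to a furan ring. C5 is also double-bonded to O3, which bears a formal plus charge and is joined to B4. B4 bears a formal minus charge and holds H4 and two other hydrogens.

The step drawn here, read from left to right, is a hydride shift from boron to carbon in the Lewis adduct of a borane and a carbonyl compound.

Reading the two sides, H4-C5 forms, B4-H4 breaks, and C5-O3 drops to a single bond. In the product, O3 and B4 carry no formal charge.

From these structures one would expect C5 to be strongly electrophilic. The forecaster reasoned that the negative boron made its hydrogens hydridic. It reasoned that the polarized adduct was already close in geometry to the transition structure. The forecaster expected a facile shift, and it thought the two carbon groups on C5 would put the barrier somewhat above that of an aldehyde. The forecaster argued that a strong carbon-hydrogen bond and a strong covalent boron-oxygen bond would replace a weak dative bond and a carbon-oxygen pi bond. It expected a strongly downhill reaction even with the boron-hydrogen bond lost.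

Now for your question, which needs a convention before it has an answer. Unless something else is named, an energy here is an electronic energy at ωB97M-V/def2-TZVP on geometries from B3LYP-D3(BJ)/def2-SVP in the gas phase, and a barrier is counted from the reactant at its lowest located minimum. The calculation finds a barrier in electronic energy above the reactant at its lowest located minimum at ωB97M-V/def2-TZVP//B3LYP-D3(BJ)/def2-SVP in the gas phase that comes to 14.6 kcal/mol.

The blind forecast of 13.0 kcal/mol for the barrier in electronic energy above the reactant at its lowest located minimum at ωB97M-V/def2-TZVP//B3LYP-D3(BJ)/def2-SVP in the gas phase was 1.6 kcal/mol too low, which counts as a hit.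

Next, ask where the count begins. The path has a minimum of its own at the reactant end, and this starting point yields a barrier in electronic energy above the minimum at the reactant end of the path at ωB97M-V/def2-TZVP//B3LYP-D3(BJ)/def2-SVP in the gas phase that comes to 14.6 kcal/mol.

Now hold the structures still and vary the method. With the saddle point and the minima on both sides kept as optimised at B3LYP-D3(BJ)/def2-SVP, the barrier in electronic energy above the reactant at its lowest located minimum in the gas phase comes to 16.8 kcal/mol at B3LYP-D3(BJ)/def2-SVP, 14.1 kcal/mol at M06-2X/6-311+G(d,p), 15.0 kcal/mol at PBE0-D3(BJ)/def2-TZVP, 16.3 kcal/mol at ωB97X-D/def2-SVP and 14.6 kcal/mol at ωB97M-V/def2-TZVP.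

The method that produced the geometries makes a natural reference for the next three comparisons. Set against B3LYP-D3(BJ)/def2-SVP, M06-2X/6-311+G(d,p)//B3LYP-D3(BJ)/def2-SVP lowers the barrier, counted from the reactant at its lowest located minimum, by 2.7 kcal/mol, both in electronic energy in the gas phase. Next, set against B3LYP-D3(BJ)/def2-SVP, PBE0-D3(BJ)/def2-TZVP//B3LYP-D3(BJ)/def2-SVP lowers the barrier, counted from the reactant at its lowest located minimum, by 1.8 kcal/mol, both in electronic energy in the gas phase. Finally, set against B3LYP-D3(BJ)/def2-SVP, ωB97X-D/def2-SVP//B3LYP-D3(BJ)/def2-SVP moves the barrier, counted from the reactant at its lowest located minimum, by 0.5 kcal/mol, which counts as about the same, both in electronic energy in the gas phase.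

The surroundings are the last thing varied, through four continuum models of two solvents. Going from the gas phase to a conductor-like polarizable continuum model of acetonitrile at B3LYP-D3(BJ)/def2-SVP, in electronic energy, raises the barrier, counted from the reactant at its lowest located minimum, by 2.5 kcal/mol. Alongside it, going from the gas phase to the SMD (solvation model based on density) continuum model of acetonitrile at B3LYP-D3(BJ)/def2-SVP, in electronic energy, raises the barrier, counted from the reactant at its lowest located minimum, by 3.0 kcal/mol. Two models of the other solvent come next. Going from the gas phase to a conductor-like polarizable continuum model of toluene at B3LYP-D3(BJ)/def2-SVP, in electronic energy, raises the barrier, counted from the reactant at its lowest located minimum, by 1.4 kcal/mol. Beside it, going from the gas phase to the SMD (solvation model based on density) continuum model of toluene at B3LYP-D3(BJ)/def2-SVP, in electronic energy, raises the barrier, counted from the reactant at its lowest located minimum, by 1.3 kcal/mol.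

Where does the step lead? It ends at `BO[C@H](C)Cc1ccco1`.

The step has a reaction energy of -32.6 kcal/mol in electronic energy between the minima at the two ends of the path at ωB97M-V/def2-TZVP//B3LYP-D3(BJ)/def2-SVP in the gas phase.

It also shows a reaction energy of -32.2 kcal/mol in electronic energy between the minima at the two ends of the path at B3LYP-D3(BJ)/def2-SVP in the gas phase.

The two sides carry a reaction energy of -34.4 kcal/mol in electronic energy between the separate, relaxed molecules of the two sides at ωB97M-V/def2-TZVP//B3LYP-D3(BJ)/def2-SVP in the gas phase.

The blind forecast of -40.0 kcal/mol for the reaction energy in electronic energy between the separate, relaxed molecules of the two sides at ωB97M-V/def2-TZVP//B3LYP-D3(BJ)/def2-SVP in the gas phase was 5.6 kcal/mol too low.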